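The ring in which the bonds change at the saddle point of `CS[c:1]1o[cH:9][cH:8][cH:4]1.COC(OC)[CH:2]=[O:7]>>COC(OC)[C@@H:2]1[C@@:1]2(SC)O[C@H:9]([CH:8]=[CH:4]2)[O:7]1` has six atoms: C1, C4, C8, C9, O7 and C2.

Read the drawing as a synthetic chemist does, one molecule at a time. In `CS[c:1]1[cH:4][cH:8][cH:9]o1` a five-membered ring with one oxygen carries a methylthio group on C1, and C9 is the ring carbon on the other side of that oxygen. In `COC([CH:2]=[O:7])OC` the aldehyde carbon C2 is double-bonded to O7 and carries the dimethoxymethyl group. On the right, in `COC(OC)[C@H:2]1[O:7][C@H:9]2[CH:8]=[CH:4][C@:1]1(SC)O2`, C1 and C9 are linked by three bridges: the old ring oxygen, C4 with C8, and C2 with O7.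

Two bonds form. C1-C2 is a new bond, and C9-O7 is a new bond. C4-C8 rises to a double bond. C1-C4 drops to a single bond, C8-C9 drops to a single bond, and C2-O7 drops to a single bond.

The step drawn here, read from left to right, is a hetero-Diels-Alder reaction of a diene with a heterodienophile.

The saddle point in hand is endo, with the dimethoxymethyl group as the reference group. It and the minima on both sides were optimised at B3LYP-D3(BJ)/def2-SVP in the gas phase. The other three levels, B3LYP-D3(BJ)/6-31G(d), PBE0-D3(BJ)/def2-SVP and M06-2X/def2-TZVP, are single points on those same structures.

Anyone who meets one barrier in a paper wants to know how far that number differs from level to level. What does each step to another level do to the barrier? And how high is the barrier at each of them?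

Unless the sentence names something else, read every energy as electronic energy at B3LYP-D3(BJ)/def2-SVP in the gas phase and every barrier as measured from the separated molecules.

Start with a change of basis set alone: set against B3LYP-D3(BJ)/def2-SVP, B3LYP-D3(BJ)/6-31G(d)//B3LYP-D3(BJ)/def2-SVP moves the barrier, counted from the separated molecules, by 0.8 kcal/mol: the two values count as about the same; both barriers are in electronic energy in the gas phase. Now keep the basis set and change the functional: set against B3LYP-D3(BJ)/def2-SVP, PBE0-D3(BJ)/def2-SVP//B3LYP-D3(BJ)/def2-SVP lowers the barrier, counted from the separated molecules, by 3.5 kcal/mol; both barriers are in electronic energy in the gas phase. Then change both names at once: set against B3LYP-D3(BJ)/def2-SVP, M06-2X/def2-TZVP//B3LYP-D3(BJ)/def2-SVP raises the barrier, counted from the separated molecules, by 3.8 kcal/mol; both barriers are in electronic energy in the gas phase.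

Now the barriers themselves, in the same order. The geometry's own level is the starting point, with an 18.9 kcal/mol barrier above the separated molecules, in electronic energy at B3LYP-D3(BJ)/def2-SVP in the gas phase. The change of basis set brings an 18.1 kcal/mol barrier above the separated molecules, in electronic energy at B3LYP-D3(BJ)/6-31G(d)//B3LYP-D3(BJ)/def2-SVP in the gas phase. Next stands a 15.4 kcal/mol barrier above the separated molecules, in electronic energy at PBE0-D3(BJ)/def2-SVP//B3LYP-D3(BJ)/def2-SVP in the gas phase. The list closes with a 22.7 kcal/mol barrier above the separated molecules, in electronic energy at M06-2X/def2-TZVP//B3LYP-D3(BJ)/def2-SVP in the gas phase.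

What of the two ends of the step, the starting molecules on one side and the bicyclic adduct on the other? The geometry's own level puts the step at a reaction energy that comes to 2.2 kcal/mol between the separate, relaxed molecules of the two sides, in electronic energy at B3LYP-D3(BJ)/def2-SVP in the gas phase. The change of basis set brings a reaction energy that comes to 0.8 kcal/mol between the separate, relaxed molecules of the two sides, in electronic energy at B3LYP-D3(BJ)/6-31G(d)//B3LYP-D3(BJ)/def2-SVP in the gas phase. Next stands a reaction energy that comes to -5.3 kcal/mol between the separate, relaxed molecules of the two sides, in electronic energy at PBE0-D3(BJ)/def2-SVP//B3LYP-D3(BJ)/def2-SVP in the gas phase. The list closes with a reaction energy that comes to 0.6 kcal/mol between the separate, relaxed molecules of the two sides, in electronic energy at M06-2X/def2-TZVP//B3LYP-D3(BJ)/def2-SVP in the gas phase.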